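The difluoromethyl member: `C[SiH:4](C)[CH2:1][C:2](C(F)F)=[O:8]>>C[SiH:4](C)[O:8][C:2](C(F)F)=[CH2:1]`. The hydrogen member: `C[SiH:4](C)[CH2:1][CH:2]=[O:8]>>C[SiH:4](C)[O:8][CH:2]=[CH2:1]`. The two reactions drawn here belong to one class: read from left to right, each is a 1,3-shift of a silyl group from carbon to oxygen.

One change separates the structures: C2 bears a difluoromethyl group in the difluoromethyl member and a hydrogen in the hydrogen member. Everything else is drawn alike. Each reactant has a dimethylsilyl group, Si4 with two methyls and a hydrogen, on the methylene carbon C1. C1 is bonded to the carbonyl carbon C2, and O8 is the carbonyl oxygen. That makes the reactant of the difluoromethyl member a ketone and that of the hydrogen member an aldehyde. In both members the Si4-O8 bond forms and the Si4-C1 bond breaks; C1-C2 rises to a double bond and C2-O8 drops to a single bond. C2 keeps its three neighbours, so the changed group sits next to C1 and O8, the atoms that exchange Si4. Each product is a silyl enol ether, with C1 as a terminal methylene and O8 linking C2 to Si4.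

The two barriers have the same kind of zero: the reactant at its lowest located minimum; no structure is optimised anew for either level: the geometries are those of B3LYP-D3(BJ)/def2-SVP; no lower barrier is named where the two lie within 1.0 kcal/mol; all barriers here are electronic energies in the gas phase. At M06-2X/def2-TZVP one finds a barrier of 33.8 kcal/mol for the difluoromethyl member and of 32.4 kcal/mol for the hydrogen member, a gap of 1.4 kcal/mol with the hydrogen member as the lower. The barriers at ωB97M-V/def2-TZVP are 33.3 kcal/mol for the difluoromethyl member and 31.8 kcal/mol for the hydrogen member: the hydrogen member has the lower barrier, by 1.5 kcal/mol. The barriers move by -0.5 kcal/mol for the difluoromethyl member and by -0.6 kcal/mol for the hydrogen member between M06-2X/def2-TZVP and ωB97M-V/def2-TZVP; the gap, the hydrogen member's barrier less the difluoromethyl member's, goes from -1.4 kcal/mol to -1.5 kcal/mol: a move of 0.1 kcal/mol. For the 196 pairs counted in this class, which 185 reactions make up, a single barrier moves by a median of 0.6 kcal/mol, the gap of a pair by a median of 0.2 kcal/mol, signs left aside; eight of ten gaps stay within 0.5 kcal/mol; 126 of the pairs have a gap that is called at M06-2X/def2-TZVP: at ωB97M-V/def2-TZVP the order is kept in 118 of these, turned round in none and too close to call in 8; this pair is one of those counted. For a further pair of this class, the gap at ωB97M-V/def2-TZVP is estimated as the gap at M06-2X/def2-TZVP, plus or minus 0.5 kcal/mol in eight cases of ten; the barriers themselves move at least twice as far: 0.6 kcal/mol in the median against 0.2 kcal/mol; what is counted is what the change of level does to a pair's gap, not the error of either level. With 0.1 kcal/mol, the move of this pair's gap lies within the allowance of 0.5 kcal/mol; the hydrogen member has the lower barrier at M06-2X/def2-TZVP and at ωB97M-V/def2-TZVP alike: the order holds.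

How often such an estimate holds was counted on some computed cases of the class; for further cases it may hold less often.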